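Two reactions as drawn, the first `CC(CO[CH3:2])=[N+:10]=[CH-:6]>>CC1=[N:10][CH2:6][CH2:2]OC1` and the second `CC(C)/C=N/[CH2:3][N+:5]#[C-:1]>>CC(C)/C=N/[CH2:3][C:1]#[N:5]`. Which has the higher barrier, the ring closure in which a hydrogen of a methoxy group moves to a negatively charged carbon or the rearrangement of an isocyanide to a nitrile, and is the gap between the two the same in electronic energy and in free energy?

I take nothing on trust, so I begin with the first reaction and check every atom of `CC(CO[CH3:2])=[N+:10]=[CH-:6]`. The chain has a central carbon that bears a methyl group, a methylene group and a double bond to N10. N10 carries a positive formal charge and holds a second double bond, to C6. C6 carries the negative formal charge and one hydrogen. The methylene group leads to an ether oxygen, and the oxygen ends in the methyl group of C2, one of whose three hydrogens is H2. Count the bonds to hydrogen: three on the methyl group, two on the methylene group, three on C2, one on C6, nine in all.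

Now the product, `CC1=[N:10][CH2:6][CH2:2]OC1`. C2-C6 forms and joins the two ends of the chain. The product is a ring of six atoms: four carbons, one nitrogen, one oxygen. C2-H2 breaks and C6-H2 forms: the hydrogen leaves the carbon next to oxygen and ends on the carbon next to nitrogen. C6-N10 drops to a single bond. The other carbon-nitrogen double bond stays where it was, now inside the ring, and both formal charges are gone. Two bonds form and one breaks. Both C2 and C6 end as methylene groups. At the saddle point three of the four named atoms form a ring, and a bond that changes lies outside it.

Turn to the second reaction and its reactant `CC(C)/C=N/[CH2:3][N+:5]#[C-:1]`. This is an isocyanide. C1 is the terminal carbon with the negative formal charge, joined by a triple bond to N5, which carries the positive charge. N5 is bound to the methylene carbon C3. On its other side C3 is bound to the nitrogen of an imine, and the imine carbon bears one hydrogen and an isopropyl group. Count again: six bonds to hydrogen on the two methyl groups, one on the carbon between them, one on the imine carbon, two on C3, ten in all.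

The product is `CC(C)/C=N/[CH2:3][C:1]#[N:5]`, a nitrile. C3-N5 breaks and C3-C1 forms. The two-atom unit has turned round on C3: the triple bond between C1 and N5 is drawn on both sides, but now the carbon end is attached and N5 is terminal. The formal charges are gone. The imine, its drawn geometry and the isopropyl group appear unchanged on both sides, and every hydrogen stays on the atom that held it at the start.

Where are the two alike? Each reactant shows a positive nitrogen next to a negative carbon, each product shows neither charge, each forms a new carbon-carbon bond, and each product keeps a carbon-nitrogen double bond. Where do they part? One closes a ring and the other stays an open chain; one contains an ether oxygen and the other two nitrogens; one gives up a double bond and the other keeps its triple bond. Read off the lists of bonds just made, in the first reaction a hydrogen is among the atoms whose bonds form or break, in the second reaction none is; both start from one molecule and end as one.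

All barriers here stand at ωB97M-V/def2-TZVP on geometries from B3LYP-D3(BJ)/def2-SVP in the gas phase; each barrier is counted from the minimum at the reactant end of the path. Zero-point and thermal terms come from a frequency calculation at B3LYP-D3(BJ)/def2-SVP, at 298.15 K. The first reaction's barrier in kcal/mol: electronic energy 31.4; with zero-point energy 29.4; enthalpy 28.6; free energy (harmonic, 1 atm) 30.9; free energy (low modes after Grimme, 1 M) 30.6. For the second reaction, in kcal/mol: 34.6 in electronic energy, 32.6 with zero-point energy, 32.7 as an enthalpy, 32.4 as a free energy (harmonic, 1 atm), 32.4 as a free energy (low modes after Grimme, 1 M). Moving the standard state from 1 atm to 1 M leaves both free-energy barriers as they are: in each reaction one species goes in and one saddle point comes out. Apart from the standard state, the last step moves the first reaction's barrier by -0.3 and the second's by 0.0 kcal/mol: the low modes' treatment after Grimme.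

Ring closure set beside isocyanide rearrangement: in electronic energy the second reaction's barrier is the higher by 3.2 kcal/mol, in free energy (low modes after Grimme, 1 M) by 1.8 kcal/mol: the gap has shrunk by 1.4 kcal/mol. For the passage of H2 from C2 to C6, -2.0 kcal/mol is the first reaction's zero-point step; the 830 reactions from one molecule, where a hydrogen goes from carbon to carbon, have a median of -3.7, with the first tenth at -5.2 and the last at -2.7 kcal/mol: it lies above the last. Where the methylene carbon C3 changes partner from N5 to C1, -2.0 kcal/mol is the second reaction's zero-point step; the 5,257 reactions from one molecule with no hydrogen among the atoms whose bonds form or break have a median of -1.9, with the first tenth at -3.3 and the last at -0.8 kcal/mol: it lies between the two tenths. Side by side, hydrogen shift and rearrangement: in the calculation zero-point energy shifts the first reaction's barrier by -2.0 and the second's by -2.0 kcal/mol: the two steps are about the same. With C2-H2 the bond that breaks, the first reaction has nine modes above 2,500 cm-1 in the reactant and eight at the saddle point; the second has ten and ten; in both the first count equals the number of bonds to hydrogen atoms. Sorted by the calculation, the modes above 2,500 cm-1 move the first reaction's barrier by -4.1 and the second's by +0.4 kcal/mol: the first reaction's part is the lower by 4.5 kcal/mol; all other modes together move the first's by +2.1 and the second's by -2.4 kcal/mol. Set beside other pairs, this pair's two zero-point steps are about the same; in 79 of 100 pairs of this kind the zero-point step is the lower where a hydrogen is among the atoms whose bonds form or break.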